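How far does the barrier of this step move between two kinds of calculation, and what do I allow for on a next step of the same kind?

Good question; start with the groups at the reacting atoms, as drawn: `C/C(N)=C\N[CH:6](C)[OH:5]>>C/C(N)=C\N[C:6](C)=[O:5].[H][H]`. The steps of one class all share one pattern of changing bonds between the same elements; in this step a hydrogen-hydrogen bond forms, a carbon-hydrogen bond breaks, a hydrogen-oxygen bond breaks and a carbon-oxygen single bond becomes a double bond; the members are steps that start from one molecule, taken from two public data sets and computed anew. The sorting looks at the changing bonds and at which of them share an atom, at nothing beyond in the molecule; the members hold up to 9 non-hydrogen atoms.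

The reactant is a single open-chain molecule, and the reacting atoms gather around C6. That carbon bears four groups: a methyl group, the hydrogen H6, the oxygen O5 and a nitrogen that carries one hydrogen of its own. O5 is a hydroxyl oxygen with H5 as its hydrogen, so H5 and H6 stand on neighbouring atoms. The nitrogen on C6 is joined to one end of a carbon-carbon double bond, and the other end of that double bond bears a methyl group and an amino group.

Two bonds break, C6-H6 and O5-H5. One bond forms, H5-H6. C6-O5 rises to a double bond. At the saddle point C6, O5, H5 and H6 form a ring of four atoms. The step gives two molecules. One is a hydrogen molecule made of H5 and H6. The other has a carbonyl group at C6, which now bears O5, the methyl group and the nitrogen: an amide group.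

Counted from the minimum at the reactant end of the path: electronic energies, gas phase, geometries from B3LYP-D3(BJ)/def2-SVP throughout. Between M06-2X/def2-TZVP and ωB97M-V/def2-TZVP this step's barrier moves by -2.7 kcal/mol: from 71.6 kcal/mol to 68.9 kcal/mol. Eight of ten of the 106 steps of its class computed alike show a move between -2.7 kcal/mol and -1.4 kcal/mol, with a median of -1.8 kcal/mol: this step lies at the lower edge of that span. What carries over to a next step computed alike is the barrier at M06-2X/def2-TZVP plus the class's median, with an allowance of 0.9 kcal/mol, as an estimate of the barrier at ωB97M-V/def2-TZVP: eight of ten or more of the counted steps lay inside. With nothing added this step's barriers at M06-2X/def2-TZVP and at ωB97M-V/def2-TZVP lie 2.7 kcal/mol apart; with the median added the sum reads 69.8 kcal/mol and misses by 0.9 kcal/mol: within the allowance. The 106 steps counted include this step.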